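I start from the drawing. `C1C[N+:1]([O-:3])=[CH:8]C1.C[C:7](C=O)=[CH2:5]>>C[C@@:7]1(C=O)[C@@H:8]2CCC[N:1]2[O:3][CH2:5]1` On the left stands `[O-:3][N+:1]1=[CH:8]CCC1`, a ring of five atoms. N1 sits in that ring with a formal plus charge. O3 hangs on N1 with a formal minus charge. C8 is double-bonded to N1, carries one hydrogen and has a ring methylene next to it. N1 has a ring methylene on its other side. On the right stands `[CH2:5]=[C:7](C)C=O`. C7 carries a methyl group and a formyl group. C5 is a bare methylene end, double-bonded to C7. So both substituents sit on C7, and C5 has none.

The step drawn here, read from left to right, is a 1,3-dipolar cycloaddition of a nitrone to an alkene.

Now I commit to the bonds. C8-C7 forms. O3-C5 forms. That makes two new bonds. C8-N1 drops to a single bond. C7-C5 drops to a single bond. The new ring closes through N1, O3, C5, C7 and C8, so it has five atoms, and it shares the C8-N1 bond with the old ring. C7 then holds four carbon neighbours: the methyl carbon, the formyl carbon, C5 and C8. The formal charges on N1 and O3 are gone on the right. The transition state here is endo, with formyl as the reference group, and s-trans.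

I need numbers now, so I fix their terms. Energies are given in electronic energy at B3LYP-D3(BJ)/def2-SVP in the gas phase and a barrier is counted from the complex of the two partners, unless something else is named. The bond orders are of Wiberg's kind, in the IAO basis.

I look at the two pairs of atoms that have to meet, C8 with C7 and O3 with C5. 1% of the way along the stretch of the path in which the bonds change, the electronic energy at B3LYP-D3(BJ)/def2-SVP in the gas phase lies 2.2 kcal/mol above the complex of the two partners; C8-C7 measures 2.82 Å (bond order 0.04), O3-C5 measures 2.41 Å (0.11).

Where does the transition state lie? The transition state is reached at 51% of the stretch of the path in which the bonds change. How far have the bond changes come there? Judged by how far the bond changes have come at the transition state, 43% on average (under 40% early, over 60% late), the transition state is central; the per cent of the stretch says where it lies on the way, which is another measure. Along the path the bonds change in one stage.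

How high is the climb? The path itself has an 11.7 kcal/mol barrier at B3LYP-D3(BJ)/def2-SVP in the gas phase, in electronic energy, above the complex of the two partners; beside it stands a 13.2 kcal/mol barrier at ωB97M-V/def2-TZVP//B3LYP-D3(BJ)/def2-SVP in the gas phase, in electronic energy, above the complex of the two partners.

I go back to my two pairs, C8 with C7 and O3 with C5. 50% of the way along the stretch of the path in which the bonds change, the electronic energy at B3LYP-D3(BJ)/def2-SVP in the gas phase lies 11.8 kcal/mol above the complex of the two partners; C8-C7 measures 2.34 Å (bond order 0.28), O3-C5 measures 1.83 Å (0.53). At 50% of that stretch the path is not yet at its end: the energy there lies 22.6 kcal/mol above the minimum at the product end of the path. The step as a whole has a reaction energy of -10.8 kcal/mol at B3LYP-D3(BJ)/def2-SVP in the gas phase, in electronic energy, between the minima at the two ends of the path.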